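`C[O:6][CH2:1][C@@H:4](C)[OH:9]>>C[O:6][C@@H:4](C)[CH2:1][OH:9]` The drawing shows a short chain with a methoxy group on a methylene carbon and a hydroxyl group on the neighbouring carbon, which also carries a methyl group. In the product the two oxygen groups have swapped carbons. Two bonds form, C4-O6 and C1-O9, and two bonds break, C4-O9 and C1-O6. The reacting atoms form a ring of four atoms at the transition state.

Reactant end of the path, transition state, product end: in that order, the Wiberg orders (IAO basis, at B3LYP-D3(BJ)/def2-SVP) of the bonds that change: C4-O6 0.01, 0.33, 0.95; C1-O9 0.03, 0.44, 0.98; C4-O9 0.96, 0.39, 0.03; C1-O6 0.97, 0.38, 0.03. C1-O6 ties the methoxy oxygen to the methylene carbon in the starting ether, and C4-O6 ties that same oxygen to the methyl-bearing carbon in the product; of the bonds that form or break, C1-O6, which breaks, has come furthest at the transition state, 64% of its change in bond order, and C4-O6, which forms, least, 34%. Over the bonds that form or break (C4-O6, C1-O9, C4-O9 and C1-O6) the synchronicity at the transition state comes to 0.84; at 1 all of them would have gone through the same share of their change in bond order. C1-O9 and C1-O6 make up 32% and 30% of the stretching of the four forming and breaking bonds in the transition state's imaginary mode (856i cm-1): the largest shares.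

The IAO charges on the labelled atoms, at B3LYP-D3(BJ)/def2-SVP, in e, again at the reactant end of the path, the transition state and the product end: C4 0.12, 0.14, 0.10; O9 -0.54, -0.63, -0.53; C1 -0.04, -0.01, -0.04; O6 -0.38, -0.53, -0.39. O6 is the ether oxygen, with its methyl group attached on both sides of the drawing, and it trades the methylene carbon for the carbon next door; the calculation finds that at the transition state O6 is more negative than at the reactant end of the path, by 0.15 e, and than at the product end, by 0.14 e. Reactant end of the path, transition state, product end: in that order, the sum of the Wiberg orders of the changing bonds that end at one atom: O6 (C4-O6 and C1-O6): 0.98, 0.71, 0.98, the transition state's the lowest of the three. Of every 100 labelled atoms, in the steps computed for this set as this one was, that have two or more changing bonds and are more negative at the transition state than at either end of the path, the sum of these bonds' orders is lowest at the transition state, by 0.10 or more against both ends, in 95, neither lowest nor highest by that much in 5, and highest in 0; O6 is one of the 95 with the lowest sum at the transition state.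

For this swap of the methoxy and hydroxyl groups across two adjacent carbons, the computed path has a barrier of 89.3 kcal/mol in electronic energy above the minimum at the reactant end of the path at ωB97M-V/def2-TZVP//B3LYP-D3(BJ)/def2-SVP in the gas phase.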